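`C[NH:6][C:5]#N.N/[N:4]=[CH:8]/N`

A methyl group, one hydrogen and a cyano group sit on N6 of methylcyanamide, `C[NH:6][C:5]#N`; C5 is the carbon of that cyano group, triple-bonded to its unlabelled nitrogen. In the partner, `N/[N:4]=[CH:8]/N`, one amino group sits on N4 and another on C8, which also carries one hydrogen, and a double bond joins C8 and N4. Neither molecule contains a ring, and no atom bears a formal charge. The step as drawn ends in `C[NH:6][C@@H:8](N)[N:4](N)[C:5]#N`.

Its class: steps of two public data sets, computed anew, in which bonds between the same elements form, break and change their order in the same pattern.

Which bonds have to change? Two bonds form: N6-C8 and C5-N4. N6-C5 breaks, and C8-N4 drops to a single bond. The cyano group passes from N6 to N4, and N6 bonds to C8. The triple bond of the cyano group stands on both sides of the arrow. The methyl group and the hydrogen stay on N6, and the amino groups stay on N4 and C8.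

Which atoms come together in the step? At the saddle point the reacting atoms form a ring of four atoms: N6, C5, N4 and C8.

What is new in the product? The product as drawn is an open chain. C8 now bears hydrogen, an amino group, N6 and N4, four different substituents, and the drawing fixes its configuration. N4 now bears an amino group, C8 and C5, all through single bonds.

Counted from the separated molecules: electronic energies, gas phase, geometries from B3LYP-D3(BJ)/def2-SVP throughout. This step's barrier reads 47.0 kcal/mol at B3LYP/def2-SVP and 41.0 kcal/mol at B3LYP-D3(BJ)/def2-SVP, a move by -6.0 kcal/mol. The 106 steps of its class computed alike show -6.7 kcal/mol in the median for that change, eight of ten between -8.1 kcal/mol and -5.1 kcal/mol: this step lies inside that span. In eight of ten or more of these steps the class's median, added to the barrier at B3LYP/def2-SVP, gave the barrier at B3LYP-D3(BJ)/def2-SVP to within 1.6 kcal/mol: on a next step of the class computed alike allow for that much. This step's own sum, 40.3 kcal/mol, misses its barrier at B3LYP-D3(BJ)/def2-SVP by 0.7 kcal/mol: within the allowance; without the median added the miss is 6.0 kcal/mol; this step is itself among the 106 steps counted.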